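`CC[C:2]#[N+:4][N-:7]C.CC(C)(C)[C:8]#[CH:6]>>CC[c:2]1[n:4][n:7](C)[c:8](C(C)(C)C)[cH:6]1`

`CC[C:2]#[N+:4][N-:7]C.CC(C)[C:8]#[CH:6]>>CC[c:2]1[n:4][n:7](C)[c:8](C(C)C)[cH:6]1`

As drawn, from left to right, either reaction is a 1,3-dipolar cycloaddition of a nitrile imine to an alkyne.

The single change between the two structures is the group on C8 of the alkyne: a tert-butyl group in the tert-butyl member, an isopropyl group in the isopropyl member. The nitrile imine is the same molecule in both. Its chain of three reacting atoms runs from C2, which bears an ethyl group, through N4, which has a formal positive charge and a triple bond to C2, to N7, which has a formal negative charge and bears a methyl group. The alkyne is terminal: C6 carries a hydrogen and is triply bonded to C8. In both members C2-C6 forms at one end of the chain and N7-C8 forms at the other. No bond breaks as drawn; C2-N4 drops to a double bond and C6-C8 drops to a double bond. The varied group therefore stands directly on an atom that gains a new bond. Each product is a pyrazole, a five-membered ring of C2, N4, N7, C8 and C6, with the ethyl group on C2, the methyl group on N7 and a hydrogen on C6.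

Two barriers that lie 1.0 kcal/mol or less apart count as too close to call; both members' barriers are counted from the separated molecules; every barrier below is an electronic energy at B3LYP-D3(BJ)/def2-SVP; no structure is optimised anew in the solvent model: the geometries are the gas-phase ones. For the tert-butyl member the barrier in the gas phase is 4.6 kcal/mol, for the isopropyl member it is 3.6 kcal/mol: the two lie 1.0 kcal/mol apart, too close to call. In a conductor-like polarizable continuum model of toluene, the tert-butyl member has a barrier of 5.9 kcal/mol and the isopropyl member one of 4.8 kcal/mol: the two lie 1.1 kcal/mol apart, and the isopropyl member has the lower barrier. The barriers move by +1.3 kcal/mol for the tert-butyl member and by +1.2 kcal/mol for the isopropyl member between the gas phase and the conductor-like model of toluene; with its sign, as the isopropyl member's barrier less the tert-butyl member's, the gap reads -1.0 kcal/mol and then -1.1 kcal/mol: a move of 0.1 kcal/mol. For the 83 pairs counted in this class, which 97 reactions make up, the same change of medium moves a barrier by 1.2 kcal/mol in the median and a pair's gap by 0.2 kcal/mol, sizes without sign; eight of ten gaps move by 0.4 kcal/mol or less; the order that is called in the gas phase, in 36 pairs, stands in the conductor-like model of toluene in 33, is turned round in none and is too close to call in 3; the class's count takes in this pair too. Should a further pair of this class come up, the gap in the gas phase stands for the gap in the conductor-like model of toluene, give or take 0.4 kcal/mol in eight cases of ten; against a gap's 0.2 kcal/mol, a barrier's own median move is 1.2 kcal/mol: twice as much or more; how true the continuum model is lies outside these numbers. This pair's gap moves by 0.1 kcal/mol, within the allowance of 0.4 kcal/mol; too close to call in the gas phase, the pair's order is called in the conductor-like model of toluene: the isopropyl member has the lower barrier.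

How often such an estimate holds was counted on some computed cases of the class; for further cases it may hold less often.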